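Two bonds must form in `Cl/[CH:4]=[CH:8]/[CH:1]=[CH2:9].O=C[C:6](F)=[CH2:3]>>O=C[C@@:6]1(F)[C@@H:4](Cl)[CH:8]=[CH:1][CH2:9][CH2:3]1`: C9-C3 and C4-C6. No bond is drawn as breaking. Around the new bonds, C8-C4 drops to a single bond, C9-C1 drops to a single bond, C3-C6 drops to a single bond, and C1-C8 rises to a double bond. The atoms C4, C8, C1, C9, C3 and C6 end up in a ring of six atoms, with chlorine on C4 and both fluorine and the formyl group on C6. The step drawn here, read from left to right, is a Diels-Alder reaction. The saddle point in question is endo, with the formyl C=O s-cis to the reacting C3-C6 double bond.

How high is the barrier, and what exactly does that phrase name? One saddle point can carry several numbers, so each has to be asked for by its kind of energy and its starting point. To begin with, here the level is ωB97M-V/def2-TZVP//B3LYP-D3(BJ)/def2-SVP in the gas phase, energies are told in electronic energy and a barrier is measured from the separated molecules, save where something else is named. The calculation arrives at a barrier that comes to 17.5 kcal/mol above the separated molecules, in electronic energy at ωB97M-V/def2-TZVP//B3LYP-D3(BJ)/def2-SVP in the gas phase.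

What does zero-point energy do to that figure? Including it yields a barrier that comes to 19.4 kcal/mol above the separated molecules, in electronic energy with zero-point energy at ωB97M-V/def2-TZVP//B3LYP-D3(BJ)/def2-SVP in the gas phase. The next kind of energy needs a definition: the enthalpy of activation is the difference in enthalpy between the transition state and the reactants, with zero-point and thermal energy counted in. For this step the count stands at a barrier that comes to 18.6 kcal/mol above the separated molecules, in enthalpy at ωB97M-V/def2-TZVP//B3LYP-D3(BJ)/def2-SVP in the gas phase.

What about free energy? With every mode harmonic, the saddle point lies at a barrier that comes to 32.3 kcal/mol above the separated molecules, in free energy (harmonic, 1 atm) at ωB97M-V/def2-TZVP//B3LYP-D3(BJ)/def2-SVP in the gas phase. The low modes can be handled differently, and that treatment brings a barrier that comes to 32.9 kcal/mol above the separated molecules, in free energy (low modes after Grimme, 1 atm) at ωB97M-V/def2-TZVP//B3LYP-D3(BJ)/def2-SVP in the gas phase. Switching the standard state as well leaves a barrier that comes to 31.0 kcal/mol above the separated molecules, in free energy (low modes after Grimme, 1 M) at ωB97M-V/def2-TZVP//B3LYP-D3(BJ)/def2-SVP in the gas phase.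

One assumption remains to be tested: must the count start from the separated molecules? The two partners also form a complex, a minimum at the reactant end of the path. Measured from there, the saddle point has a barrier that comes to 18.9 kcal/mol above the complex of the two partners, in electronic energy at ωB97M-V/def2-TZVP//B3LYP-D3(BJ)/def2-SVP in the gas phase. The same zero in free energy gives a barrier that comes to 22.0 kcal/mol above the complex of the two partners, in free energy (low modes after Grimme, 1 atm) at ωB97M-V/def2-TZVP//B3LYP-D3(BJ)/def2-SVP in the gas phase.

Where does the step lead? The step ends with a reaction energy of -45.9 kcal/mol between the minima at the two ends of the path, in electronic energy at ωB97M-V/def2-TZVP//B3LYP-D3(BJ)/def2-SVP in the gas phase. The geometry method assigns it a reaction energy of -42.4 kcal/mol between the minima at the two ends of the path, in electronic energy at B3LYP-D3(BJ)/def2-SVP in the gas phase.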